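`C[C:6]#[N+:9][N-:3]/[C:8](C)=[N:4]/c1ccco1`

Exam question: what barrier and what reaction energy does each level of theory give for the ring closure drawn below, and how far does each barrier shift against the level of the geometries?

One methyl group sits on C6 and another on C8, and a furan ring sits on N4, joined through the ring carbon next to its oxygen. C6 is triply bonded to N9, which carries the formal positive charge, and N3 carries the formal negative charge. N3 is bonded to C8, and C8 is doubly bonded to N4. The reaction as drawn is `C[C:6]#[N+:9][N-:3]/[C:8](C)=[N:4]/c1ccco1>>C[c:6]1[n:9][n:3][c:8](C)[n:4]1-c1ccco1`. As drawn, from left to right, this step is a ring closure of an N-imidoyl nitrile imine to a 4H-1,2,4-triazole.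

The one bond drawn as new is C6-N4, so a ring of five atoms closes: C6, N9, N3, C8 and N4. In a Kekulé drawing of the product, C6-N9 drops from a triple to a double bond, N3-C8 rises to a double bond and C8-N4 drops to a single bond. The furan ring stays on N4 and both methyl groups stay where they are.

The saddle point and the minima on both sides were optimised at B3LYP-D3(BJ)/def2-SVP, and every other level here is a single point on those geometries. How high is the barrier on that starting level, and what does the step release? Unless something else is named, an energy here is an electronic energy at B3LYP-D3(BJ)/def2-SVP in the gas phase, and a barrier is counted from the minimum at the reactant end of the path. The step has a barrier in electronic energy above the minimum at the reactant end of the path at B3LYP-D3(BJ)/def2-SVP in the gas phase that comes to 5.8 kcal/mol. Its two ends are separated by a reaction energy in electronic energy between the minima at the two ends of the path at B3LYP-D3(BJ)/def2-SVP in the gas phase that comes to -47.0 kcal/mol.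

What happens when the basis set alone changes? On those same geometries the step then has a barrier in electronic energy above the minimum at the reactant end of the path at B3LYP-D3(BJ)/def2-TZVP//B3LYP-D3(BJ)/def2-SVP in the gas phase that comes to 5.4 kcal/mol. Beside it stands a reaction energy in electronic energy between the minima at the two ends of the path at B3LYP-D3(BJ)/def2-TZVP//B3LYP-D3(BJ)/def2-SVP in the gas phase that comes to -46.6 kcal/mol. In electronic energy in the gas phase, the change from B3LYP-D3(BJ)/def2-SVP to B3LYP-D3(BJ)/def2-TZVP//B3LYP-D3(BJ)/def2-SVP moves the barrier, counted from the minimum at the reactant end of the path, by 0.4 kcal/mol, which counts as about the same.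

The next two levels change functional and basis set at once. The first of them brings a barrier in electronic energy above the minimum at the reactant end of the path at M06-2X/6-311+G(d,p)//B3LYP-D3(BJ)/def2-SVP in the gas phase that comes to 6.0 kcal/mol. For the two ends of the path it has a reaction energy in electronic energy between the minima at the two ends of the path at M06-2X/6-311+G(d,p)//B3LYP-D3(BJ)/def2-SVP in the gas phase that comes to -52.7 kcal/mol. In electronic energy in the gas phase, the change from B3LYP-D3(BJ)/def2-SVP to M06-2X/6-311+G(d,p)//B3LYP-D3(BJ)/def2-SVP moves the barrier, counted from the minimum at the reactant end of the path, by 0.2 kcal/mol, which counts as about the same.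

On the same geometries the other of the two brings a barrier in electronic energy above the minimum at the reactant end of the path at ωB97X-D/def2-TZVP//B3LYP-D3(BJ)/def2-SVP in the gas phase that comes to 5.3 kcal/mol. Its counterpart for the whole step is a reaction energy in electronic energy between the minima at the two ends of the path at ωB97X-D/def2-TZVP//B3LYP-D3(BJ)/def2-SVP in the gas phase that comes to -54.8 kcal/mol. In electronic energy in the gas phase, the change from B3LYP-D3(BJ)/def2-SVP to ωB97X-D/def2-TZVP//B3LYP-D3(BJ)/def2-SVP moves the barrier, counted from the minimum at the reactant end of the path, by 0.5 kcal/mol, which counts as about the same.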